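Take the reaction as drawn, `COC(=O)[c:9]1[n:2][n:4][cH:1][n:6][n:10]1.C[C:7]#[C:5]C=O>>COC(=O)[C@@:9]12[N:2]=[N:4][C@@H:1]([N:6]=[N:10]1)[C:7](C)=[C:5]2C=O`, and look at what sits on its reacting atoms.

As drawn, from left to right, this step is a Diels-Alder reaction of an azine with an alkyne.

What do you have on the left? Two molecules. One is `COC(=O)[c:9]1[n:2][n:4][cH:1][n:6][n:10]1`, a tetrazine, a six-membered ring of four nitrogen atoms and two carbon atoms. Its carbon C9 carries a methyl ester group, and its carbon C1 carries a hydrogen. The other is `C[C:7]#[C:5]C=O`, an alkyne with a triple bond between C7 and C5. C7 carries a methyl group, and C5 carries an aldehyde group.

And on the right? You find one molecule, `COC(=O)[C@:9]12[N:10]=[N:6][C@H:1]([N:4]=[N:2]1)[C:7](C)=[C:5]2C=O`. Which bonds are new? There are two. C9-C5 forms between the ester-bearing ring carbon and the aldehyde-bearing alkyne carbon. C1-C7 forms between the ring carbon with the hydrogen and the alkyne carbon with the methyl group.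

Which bonds are gone? No pair of bonded atoms comes apart, and no atom leaves, but you should check the bonds of the old ring. C9-N10, C9-N2, N6-C1 and N4-C1 each drop to a single bond. N10-N6 and N2-N4 each rise to a double bond. C5-C7 drops to a double bond. You can now read the product as a bicycle: C9 and C1 are joined through three bridges of two atoms each, two of nitrogen and one of carbon.

Everything here is at B3LYP-D3(BJ)/def2-SVP in the gas phase, the geometries and harmonic frequencies too; both reaction energies are differences between the separate, relaxed molecules of the two sides, product side less reactant side; in this class two molecules become one.

The electronic reaction energy of this step, -44.3 kcal/mol, becomes -41.0 kcal/mol with zero-point energy: the correction amounts to +3.3 kcal/mol.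

Every vibration keeps some energy even at absolute zero, its zero-point energy, and the correction is the change of that energy; where two molecules join, part of their translation and rotation turns into new vibrations, which add to the product side's zero-point energy.

Over all 30,156 computed steps in which two molecules become one, whatever their class, none larger than 28 non-hydrogen atoms, the middle one of the corrections is +4.5 kcal/mol; four in five stay between +3.4 kcal/mol and +5.6 kcal/mol; for a step whose class is not counted, that gives the rule by the count of molecules: electronic reaction energy plus 4.5 kcal/mol, margin 1.1 kcal/mol. That margin comes from the classes counted, most of them cycloadditions, and holds less often outside them.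

Counting this class alone, 182 steps give a median correction of +3.5 kcal/mol, four in five between +3.0 kcal/mol and +3.9 kcal/mol; this step lies inside that range.

To estimate the reaction energy with zero-point energy of a further step of this class, add 3.5 kcal/mol to its electronic reaction energy and allow a margin of 0.5 kcal/mol, that range's farthest reach from its median, which covers at least four in five of the counted steps; the margins told here describe the correction's spread, not the reaction energy's accuracy.

This step by the count of molecules: -39.8 kcal/mol, against -41.0 kcal/mol from the calculation, a gap of 1.2 kcal/mol, outside the count's margin of 1.1 kcal/mol.

By the class's median, -44.3 kcal/mol plus 3.5 kcal/mol, the estimate for this step is -40.8 kcal/mol: a gap of 0.2 kcal/mol to the computed -41.0 kcal/mol, inside the class's margin of 0.5 kcal/mol; here the class's rule comes nearer.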